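`C[C:8](C)=[C:9]=O.C[C:1]#[CH:4]>>C[C:8]1(C)[C:9](=O)[CH:4]=[C:1]1C`

`C[C:8](C)=[C:9]=O.Cl[C:1]#[CH:4]>>C[C:8]1(C)[C:9](=O)[CH:4]=[C:1]1Cl`

The two reactions drawn here belong to one class: read from left to right, each is a [2+2] cycloaddition of a ketene with an alkyne to a cyclobutenone.

One group is changed, and it stands on C1 of the alkyne: the methyl member has a methyl group there, the chloro member a chlorine atom. The alkyne is propyne in the methyl member and chloroethyne in the chloro member, and its other end, C4, carries a hydrogen in both. The ketene is dimethylketene in both members: C8 bears two methyl groups and is double-bonded to C9, which bears the oxygen. Two bonds form, C8-C1 and C9-C4. C8-C9 drops to a single bond, and C4-C1 drops from a triple to a double bond. C1 takes part in a new bond, so the changed group sits directly on a reacting atom. Each product has a four-membered ring holding a ketone and one carbon-carbon double bond. The changed group stays on C1, a ring carbon of that double bond, joined to C8.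

One set of geometries, from B3LYP-D3(BJ)/def2-SVP, serves both kinds of energy, and the harmonic frequencies come from there too; the barriers are given at B3LYP-D3(BJ)/def2-SVP, in the gas phase, all of them; which barrier is the lower is said only for gaps over 1.0 kcal/mol; either member's barrier starts from the separated molecules; the free energies are for 298.15 K, each molecule taken as an ideal gas at 1 atm; from two separated molecules a barrier in free energy also counts the free motion that is lost when the two move as one at the saddle point, which the electronic energy leaves out.

In electronic energy the barrier is 19.8 kcal/mol for the methyl member and 21.0 kcal/mol for the chloro member; between the two lies a gap of 1.2 kcal/mol, the methyl member being the lower.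

The methyl member comes to a barrier of 30.8 kcal/mol in free energy, the chloro member to one of 31.2 kcal/mol; the gap, 0.4 kcal/mol, is too close to call.

Between electronic energy and free energy the two barriers move by +11.0 kcal/mol (the methyl member) and +10.2 kcal/mol (the chloro member): the gap (the chloro member's barrier less the methyl member's) goes from +1.2 kcal/mol to +0.4 kcal/mol and so moves by 0.8 kcal/mol.

For the 66 pairs counted in this class, which 59 reactions make up, by size, the median move is 11.6 kcal/mol for a barrier and 1.0 kcal/mol for a gap, and eight gaps of ten move by 1.9 kcal/mol or less; 57 of the pairs have a gap that is called in electronic energy: in free energy the order is kept in 51 of these, turned round in none and too close to call in 6; this pair is one of those counted.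

With a further pair of the class in view, the gap in free energy is estimated as the gap in electronic energy, plus or minus 1.9 kcal/mol in eight cases of ten; the barriers themselves move at least twice as far: 11.6 kcal/mol in the median against 1.0 kcal/mol; these numbers are on the change of the kind of energy alone, not on how true the harmonic treatment is.

Worked on this pair: a move of 0.8 kcal/mol, within the allowance of 1.9 kcal/mol; and the order that is called in electronic energy cannot be called in free energy.

How often such an estimate holds was counted on some computed cases of the class; for further cases it may hold less often.

With the geometries unchanged, a better level, ωB97M-V/def2-TZVP, gives electronic barriers of 27.1 kcal/mol for the methyl member and 29.7 kcal/mol for the chloro member. In free energy, by the same corrections as above, they become 38.1 kcal/mol for the methyl member and 39.9 kcal/mol for the chloro member, so there the methyl member has the lower barrier.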